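Both reactions join the same ketene, `O=C=C(F)F`, to an alkyne that has a methyl group on one end, and the step as drawn is `O=[C:2]=[C:5](F)F.C[C:3]#[C:8]C1OCCO1>>C[C:3]1=[C:8](C2OCCO2)[C:5](F)(F)[C:2]1=O`. In the ketene, C2 is the carbonyl carbon and C5 carries the two fluorines. In the alkyne, C3 carries the methyl group and C8 carries the group that varies. Two bonds form, C5-C8 and C2-C3. The product is drawn with a ring of four carbon atoms.

The one change sits on C8, an atom that gains a bond: the 1,3-dioxolan-2-yl group in `C[C:3]#[C:8]C1OCCO1`, the trifluoromethyl group in `C[C:3]#[C:8]C(F)(F)F`. The first group joins C8 through its ring carbon between two oxygens, the second through a carbon bearing three fluorines. C3 stands next to the changed position, and its methyl group is common to both members. What does this swap do to the height of the barrier? Does the bond reaching C8 stand at a different length in the two transition states, and what of C2-C3? How evenly do the two bonds change, and where does the step end?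

For the energies, unless the sentence names something else, read every energy as electronic energy at ωB97M-V/def2-TZVP on geometries from B3LYP-D3(BJ)/def2-SVP in the gas phase and every barrier as measured from the complex of the two partners. Across the pair, from the trifluoromethyl member to the 1,3-dioxolan-2-yl member the barrier in electronic energy above the complex of the two partners at ωB97M-V/def2-TZVP//B3LYP-D3(BJ)/def2-SVP in the gas phase goes down by 6.0 kcal/mol, from 14.9 kcal/mol to 8.9 kcal/mol.

Next come the transition states, and for each of them, the bond orders are of Wiberg's kind, in the IAO basis, at B3LYP-D3(BJ)/def2-SVP. The bond at the changed atom is C5-C8, and its partner is C2-C3. In the optimised structures, C2-C3 at the transition state of the 1,3-dioxolan-2-yl member, 1.94 Å, is shorter than C5-C8, 2.66 Å, and C2-C3 at the transition state of the trifluoromethyl member, 1.91 Å, is shorter than C5-C8, 2.68 Å. Which of the two bonds has come further in each member? C2-C3 is further along than C5-C8 at the transition state of the 1,3-dioxolan-2-yl member, and at the transition state of the trifluoromethyl member, C2-C3 is further along than C5-C8. Set side by side, the two members are about the same in the C5-C8 distance, the C2-C3 distance and the mean share of their change in bond order that the two forming bonds have made, all at the transition state. As for the place on the path, the transition state is early in both members.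

How evenly do the two bonds change? The synchronicity at the transition state of the trifluoromethyl member, 0.46, is larger than that at the transition state of the 1,3-dioxolan-2-yl member, 0.37.

And where does the step end? The reaction energy in electronic energy between the minima at the two ends of the path at ωB97M-V/def2-TZVP//B3LYP-D3(BJ)/def2-SVP in the gas phase for the trifluoromethyl member, -69.9 kcal/mol, and that for the 1,3-dioxolan-2-yl member, -69.9 kcal/mol, are about the same.

The 1,3-dioxolan-2-yl member also has a barrier for the 1,3-dioxolan-2-yl member of 8.1 kcal/mol in electronic energy above the complex of the two partners at B3LYP-D3(BJ)/def2-SVP in the gas phase. The trifluoromethyl member has a barrier for the trifluoromethyl member of 12.3 kcal/mol in electronic energy above the complex of the two partners at B3LYP-D3(BJ)/def2-SVP in the gas phase.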